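`[F:9][C:7][F:1].CC(C)(c1cccc(F)c1)[C:8]#[CH:2]>>CC(C)(c1cccc(F)c1)[C:8]1=[CH:2][C:7]1([F:9])[F:1]`

`[F:9][C:7][F:1].CC(C)(C1CCC1)[C:8]#[CH:2]>>CC(C)(C1CCC1)[C:8]1=[CH:2][C:7]1([F:9])[F:1]`

One class holds both reactions shown: taken from left to right as drawn, either one is an addition of a singlet carbene to an alkyne (a cyclopropene forms).

The 3-fluorophenyl member and the cyclobutyl member share their reacting atoms. On the left-hand side of each stand two separate molecules. One is the same in both: a single carbon, C7, bearing the two fluorine atoms F1 and F9. The other is a terminal alkyne, in which C2 carries the terminal hydrogen and C8 is joined to a carbon bearing two methyl groups. On the right-hand side of each stands one molecule, in which C7 is bonded to both C2 and C8. The new bonds are C7-C2 and C7-C8, and neither is present on the left-hand side. As drawn, no bond is gone. C2-C8 is triple on the left-hand side and double on the right-hand side. The ring on the right-hand side has three carbon atoms, and both fluorine atoms stand on one of them. The one group that is changed is the fourth substituent on the carbon with the two methyl groups: the 3-fluorophenyl member has a 3-fluorophenyl group there, the cyclobutyl member a cyclobutyl group. On neither side does this group stand on an atom whose bonds change. On both sides it is bonded to the carbon next to C8, one atom removed from C8 and further off from C2 and C7.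

Which member has the lower, that is the more negative, reaction energy is said only for differences above 1.0 kcal/mol; the same structures, optimised at B3LYP-D3(BJ)/def2-SVP, are used for both kinds of energy, and the harmonic frequencies come from that level; only the kind of energy changes; level and medium stay B3LYP-D3(BJ)/def2-SVP and the gas phase; right-hand side less left-hand side, taken between the separate, relaxed molecules of the two sides: that is either member's reaction energy; in the free energies the temperature is 298.15 K and each molecule is an ideal gas at 1 atm; two molecules end as one in both reactions: translation and rotation are given up for vibration, a loss of entropy that the free energy counts and the electronic energy does not.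

The 3-fluorophenyl member has a reaction energy of -57.8 kcal/mol in electronic energy, the cyclobutyl member one of -58.7 kcal/mol; the two differ by 0.9 kcal/mol: too close to call.

In free energy the reaction energy of the 3-fluorophenyl member is -42.0 kcal/mol and that of the cyclobutyl member -43.9 kcal/mol; the two differ by 1.9 kcal/mol, with the cyclobutyl member the lower.

The cyclobutyl member's reaction energy less the 3-fluorophenyl member's equals the energy of an exchange on paper, in which the cyclobutyl member's reaction runs forwards and the 3-fluorophenyl member's backwards.

As the kind of energy changes, the 3-fluorophenyl member's reaction energy shifts by +15.8 kcal/mol, the cyclobutyl member's by +14.8 kcal/mol; the difference was -0.9 kcal/mol and becomes -1.9 kcal/mol: a change of 1.0 kcal/mol.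

The count for this class covers 177 pairs built from 135 reactions: 0.5 kcal/mol is the median size of a difference's change, 15.8 kcal/mol that of a reaction energy's shift; in eight pairs out of ten the change is 1.0 kcal/mol or less; a lower member is named in electronic energy in 79 pairs; in free energy that member stays lower in 53, gives way in none, and the call is too close in 26; the pairs counted for the class include this pair.

In the case of one more pair from this class, the difference in electronic energy serves as the estimate in free energy, to within 1.0 kcal/mol eight times out of ten; in 53 of the 79 ranked pairs the lower member stays the same; one reaction energy alone shifts by 15.8 kcal/mol in the median, at least double the 0.5 kcal/mol of a difference; what is measured is the change of the kind of energy, not the error of the harmonic treatment.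

This pair's own difference changes by 1.0 kcal/mol between the two settings, within the rule's 1.0 kcal/mol; and a ranking is possible in free energy (the cyclobutyl member lower) but not in electronic energy.

How often such an estimate holds was counted on some computed cases of the class; for further cases it may hold less often.

For steps of this kind the more reliable ωB97M-V/def2-TZVP puts the electronic reaction energy about 6 kcal/mol higher than B3LYP-D3(BJ)/def2-SVP does.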